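Student: When someone quotes "the barrier" for ethylene plus peracetic acid, which number do they mean?

Tutor: Look at the drawn structures before any number. The alkene `[CH2:6]=[CH2:7]` carries only hydrogens on C6 and C7. In the peracid `C[C:1](=[O:9])[O:8][OH:2]` the carbon C1 bears a methyl group, the carbonyl oxygen O9 and the peroxide oxygen O8; O8 is joined to the terminal oxygen O2, which carries H2. The products are the three-membered ring `[CH2:6]1[CH2:7][O:2]1` and the acid `C[C:1](=[O:8])[OH:9]`. So O2 has to go over to the alkene. C6-O2 forms and C7-O2 forms, O2-O8 breaks, O2-H2 breaks and H2-O9 forms.

From the structures alone, a forecaster reasoned that the bare alkene would be a sluggish partner for the peroxide oxygen. It reasoned that the breaking oxygen-oxygen bond should be weak and that a single concerted transfer should keep the cost moderate. For the reaction energy the forecaster argued that trading this weak bond for two carbon-oxygen bonds and a carboxylic acid should outweigh the lost pi bond and the cost of closing a small ring.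

Now a convention is needed: what follows is electronic energy at ωB97M-V/def2-TZVP on geometries from B3LYP-D3(BJ)/def2-SVP in the gas phase wherever nothing else is named, with each barrier counted from the separated molecules. With that agreed, the saddle point stands as a barrier of 26.4 kcal/mol in electronic energy above the separated molecules at ωB97M-V/def2-TZVP//B3LYP-D3(BJ)/def2-SVP in the gas phase. On the height, the blind forecast of 18.0 kcal/mol for the barrier in electronic energy above the separated molecules at ωB97M-V/def2-TZVP//B3LYP-D3(BJ)/def2-SVP in the gas phase was 8.4 kcal/mol too low. The two sides of the equation are separated by a reaction energy of -47.8 kcal/mol in electronic energy between the separate, relaxed molecules of the two sides at ωB97M-V/def2-TZVP//B3LYP-D3(BJ)/def2-SVP in the gas phase. The blind forecast of -45.0 kcal/mol for the reaction energy in electronic energy between the separate, relaxed molecules of the two sides at ωB97M-V/def2-TZVP//B3LYP-D3(BJ)/def2-SVP in the gas phase was 2.8 kcal/mol too high.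

That was one of several correct numbers for this saddle point. Walk through the kinds of energy. Zero-point energy is the vibrational energy that a molecule keeps even in its lowest vibrational state. Here, going from electronic energy to electronic energy with zero-point energy at B3LYP-D3(BJ)/def2-SVP in the gas phase moves the barrier, counted from the separated molecules, by 0.2 kcal/mol, which counts as about the same. The step after that is thermal: going from electronic energy to enthalpy at B3LYP-D3(BJ)/def2-SVP in the gas phase moves the barrier, counted from the separated molecules, by 0.2 kcal/mol, which counts as about the same. Free energy is another matter, and going from electronic energy to free energy (harmonic, 1 atm) at B3LYP-D3(BJ)/def2-SVP in the gas phase raises the barrier, counted from the separated molecules, by 9.3 kcal/mol. Treating the low modes differently, the calculation arrives at a barrier of 36.5 kcal/mol in free energy (low modes after Grimme, 1 atm) above the separated molecules at ωB97M-V/def2-TZVP//B3LYP-D3(BJ)/def2-SVP in the gas phase. Changing the standard state as well leaves a barrier of 34.6 kcal/mol in free energy (low modes after Grimme, 1 M) above the separated molecules at ωB97M-V/def2-TZVP//B3LYP-D3(BJ)/def2-SVP in the gas phase.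

The other choice is where the count starts. The two molecules can form a complex on the way to the saddle point, and from there one finds a barrier of 29.6 kcal/mol in electronic energy above the complex of the two partners at ωB97M-V/def2-TZVP//B3LYP-D3(BJ)/def2-SVP in the gas phase. At the level of the geometries, counted from the complex of the two partners the barrier in electronic energy at B3LYP-D3(BJ)/def2-SVP in the gas phase is 4.7 kcal/mol higher than counted from the separated molecules. One caution: in a basis of this size each partner borrows the other's basis functions once the two are close, which lowers the complex and the transition state by a few kcal/mol against the separated molecules (basis-set superposition).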